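`C[N:3](C[CH:9]=[O:6])[CH:5]=O`

The bonds of this step change in a ring of four reacting atoms at the saddle point, N3, C9, O6 and C5, and the step as drawn is `C[N:3](C[CH:9]=[O:6])[CH:5]=O>>C[N:3]1C[CH:9]1[O:6][CH:5]=O`. The steps classed with this one are steps that start from one molecule, taken from two public data sets and computed anew; they share one pattern of bonds with it: a carbon-nitrogen bond forms, a carbon-oxygen bond forms, a carbon-nitrogen bond breaks and a carbon-oxygen double bond becomes a single bond. Of a structure only the changing bonds, and which of them have an atom in common, decide on membership; 9 non-hydrogen atoms is the largest member's size. The reactant holds a formamide and an aldehyde in one molecule. Its nitrogen N3 carries a methyl group, the formyl carbon C5 and a methylene group, and that methylene group links N3 to the aldehyde carbon C9. C5 bears one hydrogen and a carbonyl oxygen of its own; C9 bears one hydrogen and the carbonyl oxygen O6. N3-C9 forms across the methylene carbon. C5-O6 forms between the formyl carbon and the aldehyde oxygen. N3-C5 breaks, and C9-O6 drops to a single bond. The product is a formate ester of an aziridine. Its new three-membered ring holds N3, the methylene carbon and C9; N3 now bears the methyl group and the two ring carbons, C9 bears hydrogen and O6, and O6 links C9 to C5, the carbon of the formate group. Both barriers count from the minimum at the reactant end of the path, at B3LYP-D3(BJ)/def2-SVP in the gas phase, with geometries and harmonic frequencies of that level; in this class one molecule passes through the saddle point. No vibration is ever at rest; what all of them keep at absolute zero is the zero-point energy, and its change enters the barrier. This step's barrier goes from 64.4 kcal/mol in electronic energy to 63.5 kcal/mol with zero-point energy: by -0.9 kcal/mol. -1.8 kcal/mol is the median correction over 104 of the class's steps, and -3.2 kcal/mol to -0.8 kcal/mol holds four in five of them; the step told here lies inside that range. To estimate a further step of this class, take 1.8 kcal/mol off its electronic barrier and expect to be within 1.4 kcal/mol, as for at least four in five counted steps. For this step the median correction gives 62.6 kcal/mol, the computed barrier 63.5 kcal/mol: a gap of 0.9 kcal/mol, inside the margin.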